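Question: how high is the barrier for the transfer of oxygen from `C[C:5]1(C(F)(F)F)[O:7][O:4]1` to `CC[S:9]C`, and what does the transition state look like?

The forecaster could see the two structures, the list of bonds that change, and the level and medium that were asked for; it saw no computed energy and no computed length. The structures themselves say the following. One molecule is an open-chain sulfide whose sulfur S9 carries a methyl and an ethyl group. The other holds a three-membered ring of C5, O4 and O7, and C5 also carries a methyl and a trifluoromethyl group. Partner A is `CC[S:9]C`, which bears S9, and partner B is `C[C:5]1(C(F)(F)F)[O:7][O:4]1`, which bears O4, C5 and O7. In the labelled reaction `CC[S:9]C.C[C@@:5]1(C(F)(F)F)[O:7][O:4]1>>CC[S@@:9](C)=[O:7].C[C:5](C(F)(F)F)=[O:4]` the S9-O7 bond forms, O7-O4 breaks and O7-C5 breaks. The products are a sulfoxide and a ketone.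

From these structures the forecaster pictured one displacement at oxygen, in which a lone pair of sulfur would attack O7 along the line of the oxygen-oxygen bond. It reasoned that the two alkyl groups on sulfur should make the sulfide a good nucleophile. The forecaster argued that the trifluoromethyl group should make the ring oxygens more electrophilic, and that it should lower the empty orbital of the oxygen-oxygen bond. The forecaster concluded that the step should be fast and that the transition state should lie early. It expected the oxygen-oxygen bond to be only partly stretched there, and it expected the sulfur-oxygen contact to be still long. For the free energy the forecaster assumed a small electronic climb, and it thought that bringing two molecules into one complex would add a cost in entropy on top.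

Now the calculation, beginning with the geometry. The saddle point shows S9-O7 at 2.44 Å and O7-O4 at 1.70 Å and O7-C5 at 1.38 Å at the transition state. For reference, the ring starts with O7-O4 at 1.52 Å at the reactant end of the path, and the sulfoxide ends with S9-O7 at 1.52 Å at the product end of the path. The mode that crosses the saddle point has a single imaginary frequency of 144i cm-1; within it, S9-O7 makes up 67% of the stretching of the three forming and breaking bonds in the imaginary mode, while O7-O4 makes up 33% of the stretching of the three forming and breaking bonds in the imaginary mode.

How far have the bonds changed? A convention is needed for this: by bond order is meant the Wiberg bond order in the IAO basis, by charge the IAO charge, at B3LYP-D3(BJ)/def2-SVP. On that measure S9-O7 has made 18% of its change in bond order at the transition state, O7-O4 has made 24% of its change in bond order and O7-C5 has made 1% of its change in bond order. Within the ring, at the transition state, O7-C5 is less advanced than O7-O4. As for the flow of electrons, partner A has given up 0.25 e of charge at the transition state. The frontier orbitals point the same way, because the gap from the HOMO of partner A to the LUMO of partner B at B3LYP-D3(BJ)/def2-SVP, 4.4 eV, is smaller than the gap from the HOMO of partner B to the LUMO of partner A at B3LYP-D3(BJ)/def2-SVP, 9.3 eV.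

The energies come next, and their convention is stated once: what follows is free energy (low modes after Grimme, 1 M) at ωB97M-V/def2-TZVP on geometries from B3LYP-D3(BJ)/def2-SVP in the gas phase wherever nothing else is named, with each barrier counted from the separated molecules. The calculation gives a 13.4 kcal/mol barrier in free energy (low modes after Grimme, 1 M) above the separated molecules at ωB97M-V/def2-TZVP//B3LYP-D3(BJ)/def2-SVP in the gas phase. For the whole step it gives a reaction energy of -52.2 kcal/mol in free energy (low modes after Grimme, 1 M) between the separate, relaxed molecules of the two sides at ωB97M-V/def2-TZVP//B3LYP-D3(BJ)/def2-SVP in the gas phase. The electronic part can be split between the two molecules: the 0.8 kcal/mol of electronic energy to distort partner A, the 8.4 kcal/mol of electronic energy to distort partner B and the electronic interaction energy of -16.9 kcal/mol between them add up to the barrier of -7.7 kcal/mol in electronic energy above the separated molecules at B3LYP-D3(BJ)/def2-SVP in the gas phase.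

The verdicts follow, guess by guess. On the barrier: the blind forecast of 15.0 kcal/mol for the barrier in free energy (low modes after Grimme, 1 M) above the separated molecules at ωB97M-V/def2-TZVP//B3LYP-D3(BJ)/def2-SVP in the gas phase came out 1.6 kcal/mol too high, which counts as a hit. On the place of the saddle point along the path: the blind forecast that the transition state would be early holds: the transition state is early. On the breaking ring bond: the blind forecast of 1.82 Å for O7-O4 at the transition state came out 0.12 Å too long, which counts as a hit. On the forming bond: the forecast of 2.15 Å for S9-O7 came out 0.29 Å too short.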